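Every bond stays where it is on both sides of the step, and each molecule is drawn the same at start and end. Take `N1(c2ccc(c(c2)C2C(=O)NC(C=2c2c[nH]c3c2cccc3)=O)C(F)(F)F)C[CH2:2][N:4]([C:1]([CH2:6]Cl)=[O:5])[CH2:3]C1`, case A, and `[C@@H]1(Cn2c3cc[c:12]([C:7]([N:13]4[CH2:9]CC(N5C(OCc6ccccc56)=O)C[CH2:11]4)=[O:10])[cH:8]c3cc2)N(S(=O)(=O)C)CCC1`, case B. In each the step is a rotation around the bond from carbon to nitrogen of a tertiary amide. In both, the amide nitrogen sits in a saturated ring with a ring methylene on each side of it: C2 and C3 flank N4 of a piperazine in case A, and C9 and C11 flank N13 of a piperidine in case B. The difference at the moving part lies on the carbonyl carbon. C1 carries the chloromethyl carbon C6, while C7 carries C12, a member of the benzene ring of an indole. Each carbonyl carbon thus has a further single bond to watch, C1-C6 in the one and C12-C7 in the other.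

The origin of the energies and geometries is the neural network potential OrbMol v2. Each path runs from a first minimum through a transition state to a second minimum. Each molecule has a single computed saddle point here, and others may exist. Case A comes first, with its far piperazine nitrogen bonded to a benzene ring that bears a trifluoromethyl group and an imide ring carrying an indole. Gas-phase electronic energy is meant, measured from the first minimum. From there the path makes a climb of 18.2 kcal/mol to the saddle point for case A. One starting conformer of each molecule was followed. End minus start of case A comes to 0.5 kcal/mol, and the two count as level. Which methylene faces the oxygen? C2 and C3 of case A trade places: C2 is on the side of O5 in the first minimum, C3 in the second minimum. The drawing makes C2 and C3 of case A equivalent: the two ends differ only in how the rest is folded. At the transition state C1-N4 of case A comes to 1.44 Å; it is 1.36 Å in the first minimum and 1.36 Å in the second minimum. A turn about C1-C6 of case A comes with the motion.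

Case B has a cyclic carbamate, fused to a benzene ring, on the far piperidine carbon, and its indole nitrogen leads through a methylene to a pyrrolidine bearing a methanesulfonyl group. The indole amide takes a climb of 11.7 kcal/mol to the saddle point for case B. The end of case B lies at 0.6 kcal/mol against the start, which counts as level. In the first minimum C11 of case B stands on the side of O10, and in the second minimum C9 does. The torsion O10-C7-N13-C11 of case B is about 0° in the first minimum, 64° in the transition state and about 145° in the second minimum. In the first minimum the torsion O10-C7-N13-C9 of case B is about -145°, at the saddle point -64°, in the second minimum about 0°. At the transition state both groups on N13 of case B lean toward O10, one on each face of the carbonyl plane. Now follow the amide bonds and the nitrogen. C7-N13 of case B moves from 1.38 Å through 1.44 Å at the saddle point to 1.38 Å. C7-O10 of case B moves from 1.22 Å through 1.21 Å in the transition structure to 1.22 Å. The sum of the three bond angles at N13 of case B goes from 350° in the first minimum to about 335° at the transition state and to 350° in the second minimum. Then comes the indole. A turn about C12-C7 of case B comes with the motion. The tilt about C12-C7, counted from flat, of case B goes from about 40° in the first minimum to about 0° in the transition state and to about 40° in the second minimum.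

OrbMol v2 approximates ωB97M-V with def2-TZVPD. Now set the two climbs side by side. Case B passes over a barrier 6.5 kcal/mol lower than that of case A. Keep in mind that C1 and C7 carry different groups and that the rings on the nitrogens differ as well. These are different molecules, so a gap in barrier need not come from the axis alone.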